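Which number is "the barrier" of this rearrangement, when one saddle point can be quoted in so many ways?

Let us begin with the structures, before any energy comes in. The reaction as drawn is `C[C:7]([O:8][C@@H:5](c1cccc(Cl)c1)[CH:1]=[CH2:6])=[CH2:2]>>C[C:7](=[O:8])[CH2:2][CH2:6]/[CH:1]=[CH:5]\c1cccc(Cl)c1`. C5 carries a hydrogen, the chlorophenyl ring, the ether oxygen O8 and C1, and C1 is double-bonded to the methylene end C6. On the other side of O8, C7 carries a methyl group and is double-bonded to the methylene end C2. Reading across the arrow, C2-C6 forms and O8-C5 breaks. C7-O8 rises to a double bond, and so does C5-C1. C2-C7 drops to a single bond, and so does C1-C6. As drawn, from left to right, this step is a Claisen-type [3,3]-sigmatropic rearrangement of an allyl vinyl or allyl aryl ether, sulfide or amine. At the saddle point the reacting atoms form a ring of six atoms, in a boat shape.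

Now your question can be split into smaller ones. How high does the saddle point stand above the reactant? What becomes of that figure as we pass from one kind of energy to the next? What becomes of it when the geometries stay and the level of theory is exchanged? And where does the step end?

We need a convention for all of this. Unless something else is named, an energy here is an electronic energy at ωB97M-V/def2-TZVP on geometries from B3LYP-D3(BJ)/def2-SVP in the gas phase and a barrier is counted from the reactant at its lowest located minimum. For this step the calculation finds a 35.3 kcal/mol barrier above the reactant at its lowest located minimum, in electronic energy at ωB97M-V/def2-TZVP//B3LYP-D3(BJ)/def2-SVP in the gas phase.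

That bare electronic figure is our starting point. Zero-point energy is the first correction, and with it the step has a 34.0 kcal/mol barrier above the reactant at its lowest located minimum, in electronic energy with zero-point energy at ωB97M-V/def2-TZVP//B3LYP-D3(BJ)/def2-SVP in the gas phase. Next comes a 33.7 kcal/mol barrier above the reactant at its lowest located minimum, in enthalpy at ωB97M-V/def2-TZVP//B3LYP-D3(BJ)/def2-SVP in the gas phase. Free energy brings a 34.7 kcal/mol barrier above the reactant at its lowest located minimum, in free energy (harmonic, 1 atm) at ωB97M-V/def2-TZVP//B3LYP-D3(BJ)/def2-SVP in the gas phase. The treatment of the low modes is a further choice, and it yields a 34.4 kcal/mol barrier above the reactant at its lowest located minimum, in free energy (low modes after Grimme, 1 atm) at ωB97M-V/def2-TZVP//B3LYP-D3(BJ)/def2-SVP in the gas phase.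

The standard state of a free energy for dissolved species is the fixed concentration at which each species is taken to be present. With that choice, the two free energies come out as a 34.7 kcal/mol barrier above the reactant at its lowest located minimum, in free energy (harmonic, 1 M) at ωB97M-V/def2-TZVP//B3LYP-D3(BJ)/def2-SVP in the gas phase and a 34.4 kcal/mol barrier above the reactant at its lowest located minimum, in free energy (low modes after Grimme, 1 M) at ωB97M-V/def2-TZVP//B3LYP-D3(BJ)/def2-SVP in the gas phase.

Now let us keep the structures in place and exchange the level of theory. With the saddle point and the minima on both sides kept as optimised at B3LYP-D3(BJ)/def2-SVP, the barrier in electronic energy above the reactant at its lowest located minimum in the gas phase comes to 28.3 kcal/mol at B3LYP-D3(BJ)/def2-SVP, 36.2 kcal/mol at M06-2X/def2-TZVP, 36.0 kcal/mol at ωB97X-D/def2-SVP, 34.8 kcal/mol at ωB97X-D/def2-TZVP and 35.3 kcal/mol at ωB97M-V/def2-TZVP. Set against the geometry's own level, going from B3LYP-D3(BJ)/def2-SVP to M06-2X/def2-TZVP//B3LYP-D3(BJ)/def2-SVP, in electronic energy in the gas phase, raises the barrier, counted from the reactant at its lowest located minimum, by 7.9 kcal/mol. The same comparison for the next level runs like this: going from B3LYP-D3(BJ)/def2-SVP to ωB97X-D/def2-SVP//B3LYP-D3(BJ)/def2-SVP, in electronic energy in the gas phase, raises the barrier, counted from the reactant at its lowest located minimum, by 7.7 kcal/mol. One further level remains, and going from B3LYP-D3(BJ)/def2-SVP to ωB97X-D/def2-TZVP//B3LYP-D3(BJ)/def2-SVP, in electronic energy in the gas phase, raises the barrier, counted from the reactant at its lowest located minimum, by 6.5 kcal/mol.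

Last, where does the step lead? The path shows a reaction energy of -23.2 kcal/mol between the minima at the two ends of the path, in electronic energy at B3LYP-D3(BJ)/def2-SVP in the gas phase. The reaction has a reaction energy of -22.5 kcal/mol between the minima at the two ends of the path, in electronic energy at ωB97M-V/def2-TZVP//B3LYP-D3(BJ)/def2-SVP in the gas phase.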